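`CC[C:2]1=[CH:9][CH2:4][C:3](=O)[O:1][C@@H:5]1c1ccccc1>>CC/[C:2]([CH:9]=[CH2:4])=[CH:5]/c1ccccc1.O=[C:3]=[O:1]`

`O=[C:3]1[CH2:4][CH:9]=[C:2](Cl)[C@H:5](c2ccccc2)[O:1]1>>O=[C:3]=[O:1].Cl/[C:2]([CH:9]=[CH2:4])=[CH:5]/c1ccccc1`

Read from left to right, both reactions drawn here are of one class: each is a retro-hetero-Diels-Alder loss of carbon dioxide from a 3,6-dihydro-2-pyranone to a diene.

In the ethyl member and the chloro member alike, the reactant is the same six-membered ring, a cyclic ester. The carbonyl carbon C3 is bonded to the ring oxygen O1, and O1 is bonded to C5. C5 carries a hydrogen and the phenyl group and is bonded to C2. C2 is double-bonded to C9, and C9 is bonded to the methylene carbon C4, which closes the ring at C3. The same two bonds break in both reactions: C4-C3 and C5-O1. No new bond forms between atoms that are apart in the reactant. C4-C9, C2-C5 and O1-C3 each rise to a double bond, and C9-C2 drops to a single bond. The one group that is changed stands on C2: the ethyl member carries an ethyl group there, the chloro member a chlorine atom. C2 is an end of neither breaking bond, and it is bonded directly to C5, which loses its bond to O1. The products of each reaction are carbon dioxide, built from C3, O1 and the carbonyl oxygen, and an open-chain diene. In that diene the changed group stands on the inner carbon C2, the phenyl group stands on the end carbon C5, and C4 is a methylene end.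

A gap is called only where it is larger than 1.0 kcal/mol; each structure is optimised at B3LYP-D3(BJ)/def2-SVP, and the harmonic frequencies are computed on it at the same level; the zero of both barriers is the reactant at its lowest located minimum; the level and the medium stay the same throughout: B3LYP-D3(BJ)/def2-SVP, in the gas phase; a free energy here means 298.15 K and an ideal gas at 1 atm for every molecule.

In electronic energy the calculation gives 38.6 kcal/mol for the ethyl member and 39.9 kcal/mol for the chloro member: the two lie 1.3 kcal/mol apart, and the ethyl member has the lower barrier.

The ethyl member's barrier stands at 36.3 kcal/mol and the chloro member's at 37.1 kcal/mol in free energy: the two lie 0.8 kcal/mol apart, too close to call.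

The barriers move by -2.3 kcal/mol for the ethyl member and by -2.8 kcal/mol for the chloro member between electronic energy and free energy: the gap (the chloro member's barrier less the ethyl member's) goes from +1.3 kcal/mol to +0.8 kcal/mol and so moves by 0.5 kcal/mol.

Across 387 counted pairs of 306 reactions in this class, a gap moves by 0.5 kcal/mol in the median where a barrier moves by 2.1 kcal/mol (sizes alone), and by 1.1 kcal/mol or less in eight pairs of ten; counted over the 267 pairs whose gap is called in electronic energy: the same order in free energy in 242, the other order in 1, too close to call in 24; this pair is one of those counted.

If a further pair of this class is in question, the gap in free energy is estimated as the gap in electronic energy, plus or minus 1.1 kcal/mol in eight cases of ten; against a gap's 0.5 kcal/mol, a barrier's own median move is 2.1 kcal/mol: twice as much or more; none of these numbers says how accurate the harmonic treatment is.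

For this pair the gap's move is 0.5 kcal/mol: within the 1.1 kcal/mol of eight in ten; the pair's order, called in electronic energy, comes too close to call in free energy.

How often such an estimate holds was counted on some computed cases of the class; for further cases it may hold less often.

Outside that comparison, on the same geometries, the more reliable ωB97M-V/def2-TZVP gives electronic barriers of 46.7 kcal/mol for the ethyl member and 47.5 kcal/mol for the chloro member.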